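In `OCC#C[C@@H]1[NH:5][CH2:8]1>>OCC#C[C@@H]1[NH2+:5][CH-:8]1` two bonds change: N5-H8 forms and C8-H8 breaks. Which other reactions change the same two bonds, and what do their transition states tell about this one before its own saddle point is looked at?

The structures come before that question. The reactant `OCC#C[C@H]1[CH2:8][NH:5]1` holds a three-membered ring of two carbon atoms and the nitrogen atom N5. One ring carbon carries the alkyne chain that ends in a hydroxymethyl group; the other ring carbon is C8, a methylene position directly bonded to N5. H8 sits on C8 in the reactant and on N5 in the product `OCC#C[C@H]1[CH-:8][NH2+:5]1`. As drawn, the product bears a formal positive charge on N5, which now holds two hydrogen atoms, and a formal negative charge on C8, which keeps one. The ring itself stays closed, and the alkyne chain is drawn the same on both sides. The hydrogen moves between two neighbouring atoms, so the reacting atoms N5, C8 and H8 form a ring of three atoms at the transition state.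

What makes these reactions one class: N5-H8 forms, and C8-H8 breaks; one reactant molecule; the data set of Grambow, Pattanaik and Green, computed anew at B3LYP-D3(BJ)/def2-SVP. Nothing else is shared by rule. The numbers of the class are counted over 52 of the reactions of this class from the data set of Grambow, Pattanaik and Green that we have computed anew, drawn by lot, each with a path of our own that joins its two ends.

How long are the two changing bonds at the saddle points of this class? For the forming bond the count gives a median N5-H8 length of 1.18 Å at the transition states of the class. The breaking bond spans a range between a 10th-percentile C8-H8 length of 1.35 Å and a 90th-percentile C8-H8 length of 1.57 Å. What do these numbers say for the present case? For the new bond to nitrogen, the class card's estimate of 1.18 Å for N5-H8 at the transition state, made without this reaction, came out exactly right. For the bond to carbon, the class card's estimate of 1.39 Å for C8-H8 at the transition state, made without this reaction, came out exactly right. The optimised saddle point of this reaction itself has N5-H8 at 1.18 Å and C8-H8 at 1.39 Å at the transition state. Where does that place it along the path? Bond orders are Wiberg bond orders in the IAO basis, at B3LYP-D3(BJ)/def2-SVP, and by that reading this is a late transition state.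

The energies come next, and they need a convention: the level is ωB97M-V/def2-TZVP//B3LYP-D3(BJ)/def2-SVP in the gas phase and the energies are given in electronic energy, unless something else is named; a barrier is counted from the minimum at the reactant end of the path. How high do barriers of this class lie? The anchor is a median barrier of the class of 69.9 kcal/mol in electronic energy above the minimum at the reactant end of the path. Toward the upper end of the distribution stands a 90th-percentile barrier of the class of 83.9 kcal/mol. The products of the class are placed by a median reaction energy of the class of 50.1 kcal/mol in electronic energy. How does the card do when it is applied to a reaction that it has not counted? For the present case, the class card's estimate of 69.8 kcal/mol for the barrier in electronic energy above the minimum at the reactant end of the path at ωB97M-V/def2-TZVP//B3LYP-D3(BJ)/def2-SVP in the gas phase, made without this reaction, came out 6.6 kcal/mol too low. The reliability of such estimates over the counted reactions is described by a mean absolute error of 6.9 kcal/mol for the card's own estimate of the barrier in electronic energy (the median of the other members), each member left out in turn. What remains is the calculation on this molecule itself. The product minimum comes out with a reaction energy of 52.4 kcal/mol in electronic energy between the minima at the two ends of the path at ωB97M-V/def2-TZVP//B3LYP-D3(BJ)/def2-SVP in the gas phase. The transfer of H8 across the ring edge has a barrier of 76.4 kcal/mol in electronic energy above the minimum at the reactant end of the path at ωB97M-V/def2-TZVP//B3LYP-D3(BJ)/def2-SVP in the gas phase.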